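A: Look at `N#CC/C=[C:8]1/[CH2:2][C:3](=O)[O:1]1` as drawn. The ring has four atoms: O1, C3, C2 and C8. C3 carries the carbonyl oxygen as well as the ring oxygen O1. C2, next to it, is a plain methylene. C8 carries an exocyclic carbon-carbon double bond, and from that double bond a methylene leads to the cyano group.

B: So the cyano group stands outside the ring, on the chain that starts at C8?

A: Yes, and it stays on that chain whichever way the ring opens.

B: Which ways are there?

A: Two, running crosswise. One is `N#CC/C=[C:8]1/[CH2:2][C:3](=O)[O:1]1>>N#CCC=[C:8]=[CH2:2].O=[C:3]=[O:1]`, the loss of carbon dioxide. There C2-C3 and O1-C8 break, C2-C8 rises to a double bond in the allene, and C3-O1 rises to a double bond in carbon dioxide. The other is `N#CC/C=[C:8]1/[CH2:2][C:3](=O)[O:1]1>>N#CCC=[C:8]=[O:1].O=[C:3]=[CH2:2]`, the loss of a ketene. There C2-C8 and C3-O1 break, C2-C3 rises to a double bond in the ketene that holds the methylene, and O1-C8 rises to a double bond in the ketene that keeps the chain.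

B: So all four ring bonds change on both paths, and only their roles swap. What would one have guessed from the drawings alone?

A: The forecaster mistook the C2-C8 bond, which is vinylic, for an allylic one, and so reasoned that the exocyclic double bond should weaken it. It reasoned that O1 would turn its lone pair into the new cumulene at C8, and that the acyl character of C3 would assist the cleavage of C3-O1. The forecaster argued that the carbon dioxide path would have to break O1 away from an already doubly bonded C8. It thought that the allene would be less stabilized than a ketene. The forecaster expected that the loss of a ketene path would have the clearly lower barrier, and it guessed a definite size for the gap.

For the energies, the level is ωB97M-V/def2-TZVP//B3LYP-D3(BJ)/def2-SVP in the gas phase and the energies are given in electronic energy, unless something else is named; a barrier is counted from the reactant at its lowest located minimum. The blind forecast that the loss of a ketene path would have the lower barrier holds: the barrier in electronic energy above the reactant at its lowest located minimum at ωB97M-V/def2-TZVP//B3LYP-D3(BJ)/def2-SVP in the gas phase on the loss of a ketene path, 46.5 kcal/mol, is lower than that on the loss of carbon dioxide path, 51.5 kcal/mol. As for the margin, the blind forecast of 8.0 kcal/mol for the gap by which the loss of a ketene path would lie below the other, both barriers taken in electronic energy above the reactant at its lowest located minimum at ωB97M-V/def2-TZVP//B3LYP-D3(BJ)/def2-SVP in the gas phase, came out 3.0 kcal/mol too large. For the bond changes, bond orders are Wiberg bond orders in the IAO basis, at B3LYP-D3(BJ)/def2-SVP.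

B: Follow the carbon dioxide path to its transition state, then. Where do its two breaking bonds stand?

A: C2-C3 stands at 43% of its change in bond order at the transition state of the loss of carbon dioxide path, and O1-C8 stands at 79% of its change in bond order. On average the two breaking bonds stand at 61% of their change in bond order.

B: Now the same question for the ketene path, with C2-C8 and C3-O1.

A: C2-C8 stands at 26% of its change in bond order at the transition state of the loss of a ketene path, and C3-O1 stands at 85% of its change in bond order. On average the two breaking bonds stand at 56% of their change in bond order.

B: Where does that leave the two paths?

A: In the calculation, the loss of a ketene path is favoured over the loss of carbon dioxide path, of the paths computed. In numbers, the barrier in electronic energy above the reactant at its lowest located minimum at ωB97M-V/def2-TZVP//B3LYP-D3(BJ)/def2-SVP in the gas phase of the loss of a ketene path lies 5.0 kcal/mol below that of the loss of carbon dioxide path.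

B: What sets the two transition states apart? Start with how evenly each pair of bonds moves.

A: The synchronicity at the transition state of the loss of carbon dioxide path, 0.70, is larger than that at the transition state of the loss of a ketene path, 0.47. Bond by bond, at the transition state of the loss of carbon dioxide path, C2-C3 is less advanced than O1-C8, and at the transition state of the loss of a ketene path, C3-O1 is further along than C2-C8.

B: And where does each saddle point sit along its own path?

A: The transition state of the loss of carbon dioxide path is late, while the transition state of the loss of a ketene path is central.

B: What about the products, once the fragments have separated?

A: Comparing the two sides of each reaction, the reaction energy in electronic energy between the separate, relaxed molecules of the two sides at ωB97M-V/def2-TZVP//B3LYP-D3(BJ)/def2-SVP in the gas phase on the loss of carbon dioxide path, 1.3 kcal/mol, is lower than that on the loss of a ketene path, 29.7 kcal/mol.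

B: And with the method used for the geometries alone, how do the two barriers stand?

A: The barrier in electronic energy above the reactant at its lowest located minimum at B3LYP-D3(BJ)/def2-SVP in the gas phase on the loss of carbon dioxide path, 47.6 kcal/mol, is higher than that on the loss of a ketene path, 46.0 kcal/mol.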